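Picture what the forecaster had in front of it: two drawn reactants, one drawn product, and the list of bonds that change. It had no geometry of the saddle point and no energy at all. Let us look at the same drawings. The reactants are `C/[CH:8]=[CH:5]\N` and `C[CH:6]1O[CH:2]1[CH3:7]`, and the product is `C[CH2:8][CH:5](N)[CH:6](C)O[CH:2]=[CH2:7]`. What changes between these drawings? In the three-membered ring of the second reactant, C2-C6 breaks, while the oxygen stays bonded to both carbons. The methyl carbon C7 gives up its hydrogen: C7-H7 breaks. Between the two molecules, C6-C5 forms and H7-C8 forms. In the product C2-C7 rises to a double bond, and C5-C8 drops to a single bond. At the transition state the reacting atoms form a ring of six atoms.

How did the forecaster reason toward a barrier? The forecaster thought that cleaving a carbon-carbon bond of the small ring while taking a hydrogen from a plain methyl group would be demanding. It reasoned that the amine-bearing alkene would react best at C8, and that here C8 only receives the hydrogen while C5 makes the carbon-carbon bond. The forecaster concluded that the amino group should give little help at C5. It assumed that ring-shaped group transfers of this kind without strong polarisation should share a common height, and it guessed a value slightly above that.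

And the geometry? The forecaster expected both carbon-carbon changes to be about equally advanced, with C2-C6 stretched and C6-C5 at a similar distance. It argued that opening the small ring should pull the saddle point toward the reactant side, and it argued that the cost of the cleavage should push it back. The forecaster judged the outcome of that balance to be a central transition state.

The saddle point and the energies are the RGD1 data set's: electronic energies at B3LYP-D3/TZVP in the gas phase, each side as the set optimised it, each molecule on its own. The set assigned the saddle point to this reaction with a trained classifier and reports no path followed from it at a DFT level. Bond orders (Wiberg, IAO basis) and IAO charges are ours, at B3LYP-D3(BJ)/def2-SVP on the set's geometries.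

Take the geometry before the energies. Where does the new carbon-carbon contact stand? The optimised saddle point has C6-C5 at 2.49 Å at the transition state. On this distance, the forecast of 2.20 Å for C6-C5 came out 0.29 Å too short. Now turn to the bond of the small ring, where the same structure shows C2-C6 at 1.79 Å. The forecast of 2.15 Å for C2-C6 came out 0.36 Å too long.

What about the hydrogen? You find H7-C8 at 1.17 Å and C7-H7 at 1.76 Å. The bond orders tell you how each bond stands in that one picture. For the two forming bonds, the bond order of H7-C8 at the transition state, 0.72, is larger than that of C6-C5, 0.29. For the two breaking bonds, the bond order of C7-H7 at the transition state, 0.19, is smaller than that of C2-C6, 0.54. As shares of the whole change, H7-C8 stands at 77% of its change in bond order at the transition state, and C7-H7 stands at 80% of its change in bond order. The carbon-carbon pair reads like this: C6-C5 stands at 30% of its change in bond order, and C2-C6 stands at 45% of its change in bond order. The two bonds that only change their order show a C2-C7 bond order of 1.43 and a C5-C8 bond order of 1.18. Across the set, the four forming and breaking bonds have made 58% of their change in bond order on average. As to where that places the saddle point: the blind forecast that the transition state would be central holds: the transition state is central.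

Now the energies. How do the two sides compare? The calculation gives a reaction energy that comes to -21.2 kcal/mol. For the way back you have a reverse barrier above the product that comes to 84.9 kcal/mol. How high is the forward climb? The computed answer is a 63.7 kcal/mol barrier above the separate reactants. Against that number, the blind forecast of 46.0 kcal/mol for the barrier came out 17.7 kcal/mol too low.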